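Start with the ring that every member shares, `O=c1o[c:3](-c2ccccc2)[cH:5][cH:6][cH:9]1`. C3 carries the phenyl group and is bonded to the ring oxygen. C9 carries one hydrogen and is bonded to the carbonyl carbon. Between them, along the carbon side of the ring, stand C5 and C6, each with one hydrogen. The partner in the hydrogen member is `[CH:7]#[CH:8]`, with one hydrogen on C7 and one on C8.

Which bonds have to change when these two molecules meet? The reaction of the hydrogen member, as drawn, is `O=c1o[c:3](-c2ccccc2)[cH:5][cH:6][cH:9]1.[CH:7]#[CH:8]>>O=C1O[C@@:3]2(c3ccccc3)[CH:5]=[CH:6][C@@H:9]1[CH:7]=[CH:8]2`. Two bonds form, C9-C7 and C3-C8, and the alkyne spans the ring from C9 across to C3. In the product C5 and C6 are joined by a double bond, and so are C7 and C8. C3 and C9 stay linked through the ring oxygen and the carbonyl carbon. All five members are drawn with these same changes.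

What differs from member to member? One position alone: the group on C7. The alkyne is `[CH:8]#[C:7]Cl` in the chloro member, `[CH:8]#[C:7]CO` in the hydroxymethyl member, `[CH:8]#[C:7]C` in the methyl member and `[CH:8]#[C:7]SC` in the methylthio member. The varied group stands on the alkyne carbon that bonds to C9. C8, the carbon that bonds to the phenyl-bearing C3, carries hydrogen in every member. By the atom attached to C7 the members fall into groups: carbon in the hydroxymethyl and methyl members, chlorine in the chloro member, sulfur in the methylthio member, and hydrogen in the hydrogen member.

How high is the climb from the two separate molecules to the transition state? What follows is electronic energy at ωB97M-V/def2-TZVP on geometries from B3LYP-D3(BJ)/def2-SVP in the gas phase wherever nothing else is named, with each barrier counted from the separated molecules. The five transition states stand, in rising order of the barrier in electronic energy above the separated molecules at ωB97M-V/def2-TZVP//B3LYP-D3(BJ)/def2-SVP in the gas phase: the hydroxymethyl member, 21.1 kcal/mol; the hydrogen member, 22.8 kcal/mol, and the methylthio member, 23.5 kcal/mol, and the chloro member, 23.7 kcal/mol, and the methyl member, 23.7 kcal/mol, about the same. Across the members the calculation finds a range of 2.6 kcal/mol between the lowest and the highest value of the barrier in electronic energy above the separated molecules at ωB97M-V/def2-TZVP//B3LYP-D3(BJ)/def2-SVP in the gas phase in the series. Beside it stands a range of 2.9 kcal/mol between the lowest and the highest value of the barrier in electronic energy above the separated molecules at B3LYP-D3(BJ)/def2-SVP in the gas phase in the series.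

Which other quantity changes from member to member along with these barriers? Take the reaction energy first, the difference between the two sides of the drawn reaction. In rising order of the reaction energy in electronic energy between the separate, relaxed molecules of the two sides at ωB97M-V/def2-TZVP//B3LYP-D3(BJ)/def2-SVP in the gas phase: the chloro member, -42.3 kcal/mol; the hydroxymethyl member, -38.2 kcal/mol; the hydrogen member, -36.6 kcal/mol, and the methylthio member, -36.6 kcal/mol, about the same; the methyl member, -35.4 kcal/mol.

How far have the two new bonds come at the transition state? Charges and bond orders enter from here on, and the bond orders are of Wiberg's kind, in the IAO basis and the charges are IAO charges, at B3LYP-D3(BJ)/def2-SVP. The transition state is early in all five members. Which lengths stand behind that? Take C9-C7, the new bond at the carbon with the varied group. In rising order of the length of C9-C7 at the transition state: the hydrogen member, 2.17 Å; the chloro member, 2.21 Å, and the hydroxymethyl member, 2.21 Å, and the methyl member, 2.23 Å, about the same; the methylthio member, 2.30 Å.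

And how does C3-C8 stand beside it in each member? C9-C7 at the transition state of the hydrogen member, 2.17 Å, is shorter than C3-C8, 2.23 Å, and C9-C7 at the transition state of the chloro member, 2.21 Å, is shorter than C3-C8, 2.27 Å. C9-C7 and C3-C8 are about equally far along at the transition state of the hydrogen member, and C9-C7 and C3-C8 are about equally far along at the transition state of the chloro member. C9-C7 at the transition state of the hydroxymethyl member, 2.21 Å, and C3-C8, 2.19 Å, are about the same. C3-C8 at the transition state of the methyl member, 2.16 Å, is shorter than C9-C7, 2.23 Å, and C9-C7 at the transition state of the methylthio member, 2.30 Å, is longer than C3-C8, 2.14 Å.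

Now the charges. What does C7 carry at the transition state, the atom that bears the varied group? In rising order of the charge on C7 at the transition state: the hydrogen member, -0.18 e, and the methylthio member, -0.18 e, about the same; the chloro member, -0.10 e; the hydroxymethyl member, -0.03 e; the methyl member, 0.00 e. What does its neighbour carry, the alkyne carbon whose hydrogen stays the same in every member? At C8 the calculation finds -0.20 e on C8 at the transition state of the hydrogen member, -0.24 e on C8 at the transition state of the chloro member and -0.23 e on C8 at the transition state of the hydroxymethyl member. The remaining two members have -0.23 e on C8 at the transition state of the methyl member and -0.21 e on C8 at the transition state of the methylthio member.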